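Notes to self, one step to keep in mind: `C[C:3]#[N+:6][CH2-:2].C[C:9](C)=[CH:1][N+](=O)[O-]>>C[C:3]1=[N:6][CH2:2][C@@H:1]([N+](=O)[O-])[C:9]1(C)C`.

The forecaster reasoned that the negative charge on C2 would be only weakly stabilized and that C2 would be strongly nucleophilic. It reasoned that the nitro group on C1 should make the alkene strongly electron-poor.

The step drawn here, read from left to right, is a 1,3-dipolar cycloaddition of a nitrile ylide to an alkene.

Partner A is `[CH2-:2][N+:6]#[C:3]C`, which bears C2, C3 and N6, and partner B is `C[C:9](C)=[CH:1][N+](=O)[O-]`, which bears C1 and C9.

Reading the drawing: C1 bears the nitro group and a hydrogen, C9 bears two methyl groups, C3 bears one methyl group, and C2 is a methylene end. Two bonds form, C3-C9 and C2-C1. The product ring has five atoms.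

Back to the forecast. The forecaster expected a low barrier from that pairing of partners. It judged C9 with its two methyl groups to be the harder end to reach. The forecaster argued that C2 would reach C1 with ease and that C3 would struggle to reach C9. At the transition state C2-C1 should be the shorter forming bond and C3-C9 should be the longer one. The forecaster reasoned that a high-energy ylide and a strongly exothermic step should place the transition state early. It expected the penalty at C9 and an imperfect electronic match at C1 to add to the low barrier.

Now the calculation. It locates a saddle point with a single imaginary frequency of 224i cm-1, and the path runs in one stage.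

For the bond into the dimethyl carbon, the optimised structure has C3-C9 at 2.28 Å at the transition state. The forecast of 2.85 Å for C3-C9 came out 0.57 Å too long.

Next comes C2-C1 at 2.76 Å. The forecast of 2.18 Å for C2-C1 came out 0.58 Å too short.

The path finishes with C3-C9 at 1.54 Å at the product end of the path and C2-C1 at 1.54 Å.

How far have these bonds come? Bond orders are Wiberg bond orders in the IAO basis and charges are IAO charges, at B3LYP-D3(BJ)/def2-SVP. The saddle point carries a bond order of 0.27 for C3-C9 at the transition state and a bond order of 0.13 for C2-C1. C3-C9 has made 28% of its change in bond order, and C2-C1 has made 13% of its change in bond order. The two forming bonds have made 21% of their change in bond order on average. The blind forecast that the transition state would be early holds: this is an early transition state.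

C3-C9 is further along than C2-C1 at the transition state. C3-C9 makes up 61% of the stretching of the two forming bonds in the imaginary mode, and C2-C1 makes up 39% of the stretching of the two forming bonds in the imaginary mode. Two further bonds belong in these notes, with a bond order of 1.52 for C9-C1 at the transition state and a bond order of 1.54 for C2-N6.

Then the frontier orbitals. One pairing puts the HOMO of partner A at -5.3 eV at B3LYP-D3(BJ)/def2-SVP beside the LUMO of partner B at -2.3 eV at B3LYP-D3(BJ)/def2-SVP. The other pairing puts the HOMO of partner B at -7.7 eV at B3LYP-D3(BJ)/def2-SVP beside the LUMO of partner A at -0.1 eV at B3LYP-D3(BJ)/def2-SVP. The gap from the HOMO of partner B to the LUMO of partner A at B3LYP-D3(BJ)/def2-SVP, 7.6 eV, is larger than the gap from the HOMO of partner A to the LUMO of partner B at B3LYP-D3(BJ)/def2-SVP, 3.1 eV.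

Energies next. Unless something else is named, barriers are counted from the separated molecules and given in electronic energy, in the gas phase, at ωB97M-V/def2-TZVP//B3LYP-D3(BJ)/def2-SVP.

Shape comes at a price: the calculation asks for 6.2 kcal/mol of electronic energy to distort partner A into its transition-state shape at B3LYP-D3(BJ)/def2-SVP in the gas phase. It also asks for 7.8 kcal/mol of electronic energy to distort partner B into its transition-state shape at B3LYP-D3(BJ)/def2-SVP in the gas phase. Against these stands an electronic interaction energy of -16.3 kcal/mol between the two distorted partners at the transition state at B3LYP-D3(BJ)/def2-SVP in the gas phase.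

Over the whole step the calculation gives a -78.2 kcal/mol reaction energy between the separate, relaxed molecules of the two sides, in electronic energy at ωB97M-V/def2-TZVP//B3LYP-D3(BJ)/def2-SVP in the gas phase.

Three barriers close these notes. One is a barrier of 6.9 kcal/mol above the complex of the two partners, in electronic energy at ωB97M-V/def2-TZVP//B3LYP-D3(BJ)/def2-SVP in the gas phase. A second is a barrier of 5.3 kcal/mol above the separated molecules, in electronic energy at B3LYP/6-31G(d)//B3LYP-D3(BJ)/def2-SVP in the gas phase. The third is a barrier of 0.9 kcal/mol above the separated molecules, in electronic energy at ωB97M-V/def2-TZVP//B3LYP-D3(BJ)/def2-SVP in the gas phase. The blind forecast of 9.0 kcal/mol for the barrier in electronic energy above the separated molecules at ωB97M-V/def2-TZVP//B3LYP-D3(BJ)/def2-SVP in the gas phase came out 8.1 kcal/mol too high.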